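In `C[Si](C)(C)C[C:1]1=[CH:2][CH:6]=[CH:8][CH2:5][S:9]1>>C[Si](C)(C)C[C:1](/[CH:2]=[CH:6]\[CH:8]=[CH2:5])=[S:9]`, S9-C5 is the one bond that has to break, and the bonds to be made are double bonds between atoms already joined. As drawn, from left to right, this step is a six-electron ring opening of a 2H-thiopyran, in which the bond from sulfur to the saturated ring carbon breaks, to an open-chain thiocarbonyl compound with a cis middle double bond.

The reactant `C[Si](C)(C)C[C:1]1=[CH:2][CH:6]=[CH:8][CH2:5][S:9]1` is a six-membered ring of S9, C1, C2, C6, C8 and C5, with S9 sitting between C1 and C5. C1 is the ring carbon with the substituent, a trimethylsilylmethyl group joined through its methylene carbon, and C1 is double-bonded to C2. C2, C6 and C8 each bear one hydrogen, and another ring double bond joins C6 and C8. C5 is the ring methylene carbon, with two hydrogens. With S9-C5 broken, the bonds along the chain have to change over. S9-C1 rises to a double bond. C2-C1 drops to a single bond, and C6-C2 rises to a double bond. C8-C6 drops to a single bond, and C5-C8 rises to a double bond. In the product `[CH2:5]=[CH:8]/[CH:6]=[CH:2]\[C:1](=[S:9])C[Si](C)(C)C`, S9 is a terminal atom bound to C1 alone, and C5 is a methylene end of the chain.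

Gas phase, electronic energies, barriers from the reactant at its lowest located minimum; the geometries come from B3LYP-D3(BJ)/def2-SVP. This step's barrier reads 24.5 kcal/mol at B3LYP-D3(BJ)/def2-SVP and 24.8 kcal/mol at B3LYP-D3(BJ)/def2-TZVP, a move by +0.3 kcal/mol. For that change the class's median is +0.3 kcal/mol over 290 steps computed alike; eight of ten lie between +0.1 kcal/mol and +0.7 kcal/mol; this step lies inside that span. At +0.3 kcal/mol the class's median move adds little, so the allowance matters most; take the barrier at B3LYP-D3(BJ)/def2-SVP of a next step computed alike and add the median of its class; the barrier at B3LYP-D3(BJ)/def2-TZVP should lie within 0.4 kcal/mol of that: of the steps counted, eight of ten or more bear that out. Left as they are, this step's two barriers are 0.3 kcal/mol apart; counting the median in, the sum is 24.8 kcal/mol, the distance 0.0 kcal/mol: within the allowance. This step belongs to the 290 steps counted. With the geometries unchanged, a better level, ωB97M-V/def2-TZVP, gives this step a barrier of 31.9 kcal/mol.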